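The forecaster could see the structures and the bonds that change, and it could see no number from the calculation. So put yourself in its place and look at the step as drawn: `CO[C@@H:5](C)[CH2:4][O:9][CH:6]=[O:8]>>CO[C:5](C)=[CH2:4].[O:9]=[CH:6][OH:8]`.

As drawn, from left to right, this step is an ester pyrolysis (syn elimination of an acid from a carboxylic or carbonic ester).

Read the drawing with me. C5 carries a methoxy group, a methyl group and H5, and it is joined to the methylene carbon C4. C4 holds O9, and O9 links it to the ester carbon C6, whose carbonyl oxygen is O8. What has to happen? H5-O8 forms, H5-C5 breaks and C4-O9 breaks. That leaves `C=C(C)OC` and `O=CO`.

What would you make of this from the structures alone? The forecaster reasoned that O8 would reach back through a ring of six atoms and take H5 from C5 while C4-O9 would break. It reasoned that the cost would be heavy because a strong carbon-oxygen bond and a carbon-hydrogen bond would have to go at once. And the substituents? The forecaster thought the methoxy and methyl groups on C5 would help the developing double bond. The forecaster expected C4 to offer no help of its own. It concluded that the barrier should be somewhat eased against that of a plain ester.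

For the geometry, the forecaster pictured a carbon-oxygen bond stretched but still unbroken. It expected the new oxygen-hydrogen bond to be still long at the saddle point. That balance, the forecaster reasoned, should put the transition state in the middle of the path.

Now open the calculation, and start with the bond that is being made. The optimised saddle point has H5-O8 at 1.35 Å at the transition state, and the path ends with H5-O8 at 0.99 Å at the product end of the path. The blind forecast of 1.30 Å for H5-O8 at the transition state is 0.05 Å shorter than the calculated value and counts as a hit.

And the bond that H5 gives up? The calculation has H5-C5 at 1.11 Å at the reactant end of the path and H5-C5 at 1.29 Å at the transition state.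

Then look at the carbon-oxygen bond, where the computed path runs through C4-O9 at 1.44 Å at the reactant end of the path and C4-O9 at 2.04 Å at the transition state. The forecast of 1.95 Å for C4-O9 is 0.09 Å shorter than the calculated value and counts as a hit. The same structure holds an angle H5-C5-C4-O9 of -14° at the transition state.

How far has each bond come? One convention for what comes next: charges are IAO charges and bond orders are Wiberg bond orders in the IAO basis, at B3LYP-D3(BJ)/def2-SVP. At the saddle point you read a bond order of 0.33 for H5-O8 at the transition state, a bond order of 0.48 for H5-C5 and a bond order of 0.35 for C4-O9. The bond order of C4-O9 at the transition state, 0.35, is smaller than that of H5-C5, 0.48. Around the ring you also find a bond order of 1.31 for C5-C4 at the transition state, a bond order of 1.50 for O9-C6 and a bond order of 1.44 for C6-O8. Set each of the three reacting bonds against its two ends: H5-O8 has made 42% of its change in bond order, and H5-C5 has made 49% of its change in bond order. C4-O9 has made 62% of its change in bond order. On average the three forming and breaking bonds stand at 51% of their change in bond order. The blind forecast that the transition state would be central holds: the saddle point is central.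

What do the atoms carry? For the migrating hydrogen, the calculation has a charge of 0.11 e on H5 at the reactant end of the path and a charge of 0.26 e on H5 at the transition state. For the ester oxygen that departs from C4, it has a charge of -0.32 e on O9 at the reactant end of the path and a charge of -0.46 e on O9 at the transition state.

That brings you to the energies. Unless the sentence names something else, read every energy as free energy (harmonic, 1 M) at ωB97M-V/def2-TZVP on geometries from B3LYP-D3(BJ)/def2-SVP in the gas phase and every barrier as measured from the reactant at its lowest located minimum. Compare the two sides of the step, and you get a -3.0 kcal/mol reaction energy in free energy (harmonic, 1 M) between the separate, relaxed molecules of the two sides at ωB97M-V/def2-TZVP//B3LYP-D3(BJ)/def2-SVP in the gas phase. The path runs in one stage.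

So how high is the climb? In the calculation, keeping the structures of the saddle point and of the minima on both sides as B3LYP-D3(BJ)/def2-SVP gave them, the barrier in free energy (harmonic, 1 M) above the reactant at its lowest located minimum in the gas phase is 47.9 kcal/mol at B3LYP-D3(BJ)/def2-SVP, 50.1 kcal/mol at B3LYP/6-31G(d), 48.6 kcal/mol at PBE0-D3(BJ)/def2-TZVP, 51.1 kcal/mol at ωB97X-D/6-311+G(d,p) and 51.9 kcal/mol at ωB97M-V/def2-TZVP. The blind forecast of 45.0 kcal/mol for the barrier in free energy (harmonic, 1 M) above the reactant at its lowest located minimum at ωB97M-V/def2-TZVP//B3LYP-D3(BJ)/def2-SVP in the gas phase lies 6.9 kcal/mol under the calculated value.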